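Which bonds have to be made and broken in this step, `N#CC[C@@H:3]1[CH:8]=[CH:7][CH2:2][N:1]=[N:5]1>>N#CC/[CH:3]=[CH:8]\[CH:7]=[CH2:2].[N:1]#[N:5]`, and what is the height of its barrier?

As drawn, from left to right, this step is a retro-Diels-Alder loss of dinitrogen from a 3,6-dihydropyridazine to a diene.

Take the bonds in turn. Two single bonds break, C3-N5 and C2-N1. No bond has to be made between atoms that are unbonded on the left, and the other changes all lie in bonds that already exist. C3-C8, a single bond in the reactant, rises to a double bond. C7-C2, also a single bond, rises to a double bond. N1-N5, a double bond, rises to a triple bond. C8-C7, the carbon-carbon double bond of the ring, drops to a single bond.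

Now look at the molecule that carries those bonds. The reactant `N#CC[C@@H:3]1[CH:8]=[CH:7][CH2:2][N:1]=[N:5]1` has a ring of six atoms, read round as N1, N5, C3, C8, C7, C2. N1 and N5 are neighbouring ring nitrogens, and neither bears a hydrogen. N1 has C2 as its carbon neighbour, and N5 has C3. C2 is a methylene carbon with two hydrogens. C3 bears one hydrogen and a cyanomethyl group, and it is the one stereocentre of the molecule as drawn. C7 and C8 each bear one hydrogen. The two bonds that break therefore lie at carbons that differ as drawn: C3 carries the substituent, and C2 carries hydrogens alone. The cyano group and the methylene carbon attached to it keep all their bonds.

On the right stand two molecules, `N#N` and the diene `[CH2:2]=[CH:7]/[CH:8]=[CH:3]\CC#N`. The ring is gone, and the open chain C3, C8, C7, C2 has a double bond at each end. C2 is now a terminal methylene end, and C3 is an alkene carbon bearing one hydrogen and the cyanomethyl group, with its stereocentre gone.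

Counted from the reactant at its lowest located minimum; in this class one molecule passes through the saddle point; all at B3LYP-D3(BJ)/def2-SVP, geometries and harmonic frequencies too, as an ideal gas at 298.15 K and 1 atm.

Added here are the changes in zero-point energy and thermal enthalpy and the entropy term, which is minus the temperature times the change in entropy.

A correction of -2.4 kcal/mol leads from 13.9 kcal/mol in electronic energy to 11.5 kcal/mol in free energy.

By itself the entropy term is -0.7 kcal/mol: on one molecule's way to the saddle point, translation and nearly all rotation stay as they were.

In the 337 reactions counted for this class the median correction is -1.9 kcal/mol, four in five from -2.3 kcal/mol to -1.3 kcal/mol; here it lies under that range.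

Taking 1.9 kcal/mol off the electronic barrier of each of these reactions gave the one in free energy to within 0.6 kcal/mol in at least four cases in five: the margin to keep.

13.9 kcal/mol less 1.9 kcal/mol leaves 12.0 kcal/mol; computed: 11.5 kcal/mol; the gap, 0.5 kcal/mol, lies inside the margin; the margin is the longer of that range's two sides from the median, so a reaction beyond the end nearer the median can still lie inside it.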